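The forecaster could see the two drawn structures, the list of bonds that change, the level and the medium; it could see no energy, no length and no bond order from the calculation. The reactant `CCC/[CH:5]=[CH:2]\[O:7][CH2:4]/[CH:6]=[CH:8]/C` holds an ether oxygen, O7, between a vinyl unit, C5 and C2, and an allyl unit, C4, C6 and C8. C5 carries a propyl group and C8 a methyl group. On the way to `CCC[C@H:5]([C@H:8](C)[CH:6]=[CH2:4])[CH:2]=[O:7]` the C5-C8 bond forms and the O7-C4 bond breaks. C2-O7 rises to a double bond, which makes C2 the carbon of an aldehyde group, and C4-C6 rises to a double bond as well. C5-C2 drops to a single bond, and C6-C8 drops to a single bond. The six reacting atoms form a ring at the transition state, in the chair shape.

The forecaster reasoned that the new carbon-carbon contact would still be long at the saddle point. It expected the alkyl groups at both termini to push that distance beyond the value of the unsubstituted parent. The forecaster thought that the oxygen lone pair would support the partly broken bond, so that O7-C4 should be stretched only somewhat beyond a normal single bond. For the barrier the forecaster assumed the value of the parent rearrangement as a starting point. It reasoned that the propyl group on C5 would add something to it, while it expected the methyl group on C8 and the oxygen to stabilise a polarised transition state and to take away somewhat more. The forecaster concluded that a long forming bond and a slightly stretched breaking bond should place the transition state early on the path.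

The geometry comes before the energy. The new bond ends as C5-C8 at 1.56 Å at the product end of the path, and the optimised saddle point has C5-C8 at 2.42 Å at the transition state. The forecast of 2.30 Å for C5-C8 came out 0.12 Å too short, which counts as a hit. The ether bond starts as O7-C4 at 1.42 Å at the reactant end of the path, and the chair structure shows O7-C4 at 1.99 Å at the transition state. On this second distance, the forecast of 1.95 Å for O7-C4 came out 0.04 Å too short, which counts as a hit.

The height of the saddle point needs a convention: barriers are counted from the minimum at the reactant end of the path; unless something else is named they are given in electronic energy, in the gas phase, at ωB97M-V/def2-TZVP//B3LYP-D3(BJ)/def2-SVP. The calculation finds a barrier in electronic energy above the minimum at the reactant end of the path at ωB97M-V/def2-TZVP//B3LYP-D3(BJ)/def2-SVP in the gas phase that comes to 31.8 kcal/mol. The blind forecast of 27.5 kcal/mol for the barrier in electronic energy above the minimum at the reactant end of the path at ωB97M-V/def2-TZVP//B3LYP-D3(BJ)/def2-SVP in the gas phase came out 4.3 kcal/mol too low. Beyond the saddle point the path ends with a reaction energy of -14.3 kcal/mol in electronic energy between the minima at the two ends of the path at ωB97M-V/def2-TZVP//B3LYP-D3(BJ)/def2-SVP in the gas phase.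

What remains is how far the two bonds have come, and here by bond order is meant the Wiberg bond order in the IAO basis, by charge the IAO charge, at B3LYP-D3(BJ)/def2-SVP. In these terms C5-C8 has covered 30% of the way to its product bond order at the transition state, and O7-C4 has covered 59% of the way to its product bond order. Over both, the two forming and breaking bonds have made 45% of their change in bond order on average. As to the place of the transition state on the path, the blind forecast that the transition state would be early does not hold: the saddle point is central.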